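In `CC(=O)[N-:8][N+:9](C)=[CH2:6].CS[C:4]#[C:3]C>>CS[C:4]1=[C:3](C)[N:8](C(C)=O)[N:9](C)[CH2:6]1`, the bonds to be made are C6-C4 and N8-C3, while C6-N9 drops to a single bond and C4-C3 drops to a double bond. The step drawn here, read from left to right, is a 1,3-dipolar cycloaddition of an azomethine imine to an alkyne. The azomethine imine `[CH2:6]=[N+:9](C)[N-:8]C(C)=O` is a chain of three reacting atoms: C6, N9 and N8. C6 is a methylene carbon, doubly bonded to N9. N9 carries a methyl group and the formal positive charge. N8, singly bonded to N9, carries the formal negative charge and an acetyl group, attached through the carbonyl carbon. The two formal charges stand on adjacent nitrogen atoms, and the molecule as a whole is neutral. The alkyne `C[C:3]#[C:4]SC` has no formal charges. Its triple bond joins C4 and C3. C4 carries a methylthio group, attached through sulfur, and C3 carries a methyl group. The two alkyne carbons differ in what they bear, and the reaction as drawn pairs them with the two ends of the chain in one definite way: the methylene end C6 meets the sulfur-bearing C4, and the acetyl-bearing N8 meets the methyl-bearing C3. The formal charges on N8 and N9 are gone from the drawn product. That product, `CSC1=C(C)N(C(C)=O)N(C)C1`, is a neutral five-membered ring of three carbon and two nitrogen atoms, with one carbon-carbon double bond and the nitrogen-nitrogen bond of the azomethine imine inside it; the methylthio, methyl and acetyl groups remain on the atoms that carried them. Both barriers count from the separated molecules, at B3LYP-D3(BJ)/def2-SVP, with geometries and harmonic frequencies of that level, as ideal gases at 298.15 K and 1 atm each; in this class two molecules meet at the saddle point. A Gibbs free energy of activation adds to the electronic barrier the changes in zero-point energy, thermal enthalpy and, times minus the temperature, entropy. The barrier goes from 5.7 kcal/mol in electronic energy to 20.6 kcal/mol in free energy: by +14.9 kcal/mol. The entropy term alone comes to +14.3 kcal/mol: at the saddle point two molecules move as one unit, and free motion has turned into vibration. In the 54 reactions counted for this class the median correction is +13.2 kcal/mol, four in five from +11.7 kcal/mol to +15.0 kcal/mol; here it lies inside that range. Adding 13.2 kcal/mol to the electronic barrier of each of these reactions gave the one in free energy to within 1.8 kcal/mol in at least four cases in five: the margin to keep. Here: 5.7 kcal/mol plus 13.2 kcal/mol makes 18.9 kcal/mol, against 20.6 kcal/mol computed: 1.7 kcal/mol apart, inside the margin.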